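`O=c1o[cH:4][cH:2][cH:6][c:5]1Cl.FC(F)[C:1]#[CH:3]`

One change between the two structures: the group on C5, chlorine in `O=c1occcc1Cl` and trimethylsilyl in `C[Si](C)(C)c1cccoc1=O`. Nothing else differs, and the partner in both reactions is `C#CC(F)F`.

Drawn for the chloro member, the step is `O=c1o[cH:4][cH:2][cH:6][c:5]1Cl.FC(F)[C:1]#[CH:3]>>O=C1O[C@H:4]2[CH:2]=[CH:6][C@:5]1(Cl)[C:1](C(F)F)=[CH:3]2`. Two bonds form. C5-C1 joins the ring carbon that carries the group to the alkyne carbon that bears the difluoromethyl group. C4-C3 joins the ring carbon next to the ring oxygen to the terminal alkyne carbon. Around the ring, C6-C2 rises to a double bond, while C5-C6 and C2-C4 drop to single bonds. The triple bond C1-C3 ends up as a double bond.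

Where does the change sit, then? Directly on a reacting atom: C5 gains a bond in this step.

Questions to keep open. What does the swap do to the barrier? Does the C5-C1 distance at the transition state respond, with the group right on C5? What about C4-C3, where the group sits on neither atom? What charge ends up on C5, and where does each reaction finish?

Barrier next. The level is ωB97M-V/def2-TZVP//B3LYP-D3(BJ)/def2-SVP in the gas phase and the energies are given in electronic energy, unless something else is named; a barrier is counted from the separated molecules. For this pair, going from the chloro member to the trimethylsilyl member raises the barrier in electronic energy above the separated molecules at ωB97M-V/def2-TZVP//B3LYP-D3(BJ)/def2-SVP in the gas phase by 1.1 kcal/mol, from 20.9 kcal/mol to 22.0 kcal/mol.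

Now the two transition states, looked at member by member. Bond orders are Wiberg bond orders in the IAO basis and charges are IAO charges, at B3LYP-D3(BJ)/def2-SVP. Placing them on the path, the transition state is early in both members.

Bond by bond, then, starting from C5-C1, the bond at the carbon with the group, and reading C4-C3 beside it. C5-C1 at the transition state of the chloro member, 2.41 Å, is longer than C4-C3, 2.08 Å. Turning to the trimethylsilyl member, C4-C3 at the transition state of the trimethylsilyl member, 2.09 Å, is shorter than C5-C1, 2.43 Å. Setting the two members side by side, the two members are about the same in the C5-C1 distance, the C4-C3 distance, the charge on C4, the charge on C1 and the charge on C3, all at the transition state.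

That leaves the atom carrying the group. The charge on C5 at the transition state of the chloro member, -0.08 e, is more positive than that at the transition state of the trimethylsilyl member, -0.31 e.

Then the end of the path. The group stays on C5 in each product, `O=C1O[C@H:4]2[CH:2]=[CH:6][C@:5]1(Cl)[C:1](C(F)F)=[CH:3]2` and `C[Si](C)(C)[C@@:5]12[CH:6]=[CH:2][C@@H:4]([CH:3]=[C:1]1C(F)F)OC2=O`, and both rings now carry the new two-carbon bridge from C5 to C4. For the two finished reactions, the reaction energy in electronic energy between the separate, relaxed molecules of the two sides at ωB97M-V/def2-TZVP//B3LYP-D3(BJ)/def2-SVP in the gas phase for the chloro member, -41.8 kcal/mol, is lower than that for the trimethylsilyl member, -39.4 kcal/mol.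

One more line for later: the barrier in electronic energy above the separated molecules at B3LYP-D3(BJ)/def2-SVP in the gas phase for the chloro member, 16.1 kcal/mol, and that for the trimethylsilyl member, 16.1 kcal/mol, are about the same.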